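Look at the two reactants with me, `[CH2:6]=[CH2:1]` and `CC(C)=[CH:2][NH2:4]`, and begin where the forecaster began. The forecaster pictured a double handover of hydrogen from the amine partner to the two carbons of the other partner. You can read the bookkeeping off the drawings yourself. C1-H2 forms and C6-H4 forms. C2-H2 breaks and N4-H4 breaks. The products are `[CH3:1][CH3:6]` and `CC(C)=[C:2]=[NH:4]`, and the reacting atoms make a ring of six atoms at the transition state.

How high did the forecaster think the barrier would be? The forecaster reasoned that hydrogen transfers between closed-shell partners without polar help should be costly. It reasoned that the hydrogen on C2 sits on a vinylic carbon and should be hard to pull off. It thought that C2 would have to rehybridise toward a linear arrangement, and that this would add to the cost. The forecaster argued that the nitrogen lone pair would be tied up with the neighbouring double bond, and that this arrangement would have to be reorganised. The forecaster judged that the two methyl groups should matter only slightly. From all this it expected a barrier at the upper edge of what it thought usual for such transfers.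

And the geometry? The forecaster assumed that the cumulated product should be expensive to make, so that the step would run somewhat against the energy. The forecaster inferred that the transfer of H2 between the two carbons should therefore be advanced toward the product side. It expected the breaking bond to C2 to be the more stretched of the two partial bonds to H2, and it expected the new bond to C1 to be the tighter one. On the whole the forecaster pictured a late transition state.

The RGD1 data set reports no path followed from this saddle point at a DFT level; it assigned the saddle point to this reaction with a trained classifier. The saddle point and the energies are the set's: electronic energies at B3LYP-D3/TZVP in the gas phase, each side as the set optimised it, each molecule on its own. Ours, at B3LYP-D3(BJ)/def2-SVP on the set's geometries, are the bond orders (Wiberg, IAO basis) and the IAO charges.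

Take H2 to begin with, the hydrogen held between two carbons. On the ethene side the optimised saddle point has C1-H2 measuring 1.39 Å at the transition state. Here the forecast of 1.32 Å for C1-H2 was 0.07 Å too short, which counts as a hit. What about the other side of the same hydrogen? The bond to the amine partner appears as C2-H2 measuring 1.29 Å. For this bond, the forecast of 1.48 Å for C2-H2 was 0.19 Å too long.

Now the second hydrogen, H4, which sits between nitrogen and carbon. The saddle point shows N4-H4 measuring 1.37 Å and C6-H4 measuring 1.31 Å.

Lengths of different kinds of bond are awkward to set side by side, and you will want bond orders. How far has each bond come? For H2, C2-H2 has made 47% of its change in bond order, and C1-H2 has made 46% of its change in bond order. For H4, N4-H4 has made 56% of its change in bond order, and C6-H4 has made 54% of its change in bond order. The two bonds of the ring that keep their atoms joined change as well: the calculation finds N4-C2 with a bond order of 1.45 and C1-C6 with a bond order of 1.33. Across the four bonds to hydrogen, the four forming and breaking bonds have made 50% of their change in bond order on average. The same analysis returns a synchronicity of 0.94 at the transition state. That brings you to the question of where the saddle point lies between the two sides, and the blind forecast that the transition state would be late does not hold: the saddle point is central.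

The energies remain. What does the whole step cost or give? The data set has a reaction energy of -1.3 kcal/mol. Seen from the product side, there is a 49.1 kcal/mol reverse barrier above the separate products. In the forward direction you face a barrier above the separate reactants that comes to 47.7 kcal/mol. Against that figure, the blind forecast of 60.0 kcal/mol for the barrier was 12.3 kcal/mol too high.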